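How high is the barrier to this ring closure? I write the step down: `Cc1cc(F)c[c:9]c1N(C[CH:6]=[CH2:3])C(=O)N[C@H](C)c1ccccc1>>Cc1cc(F)c[c:9]2c1N(C(=O)N[C@H](C)c1ccccc1)C[C@@H:6]2[CH2:3]`

I read the left side. C9 is the radical carbon of the aryl ring. C3 and C6 are the double bond of the allyl group, and C6 is the inner carbon, joined to the methylene on the nitrogen. On the right, C9 is bonded to C6, and C3 is a methylene radical carbon attached to the new ring. I count. One bond forms: C6-C9. No bond breaks. C3-C6 turns into a single bond.

As drawn, the step is a five-membered ring closure by an aryl radical on an allyl group.

Now the neighbours. The ring carbon next to C9 bears the nitrogen. Its other ring neighbour bears the methyl group. The fluorine sits two ring atoms along from C9, on the other side. The nitrogen also carries a carbonyl group, and that group is joined to a second nitrogen with a phenylethyl group.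

Two questions stand open. How long is C6-C9 at the transition state? How much has C3-C6 stretched there?

I take the left-hand structure and read a C3-C6 distance of 1.32 Å at the path's start. Next picture: I see a C6-C9 distance of 2.27 Å in the transition structure and a C3-C6 distance of 1.35 Å in the transition structure. The right-hand structure has C6-C9 of length 1.52 Å at the product end and a C3-C6 distance of 1.48 Å at the end of the path.

That gives me the geometry. Now the energy.

The origin of both geometries and energies is the neural network potential OrbMol v2. For the energies, gas-phase electronic energy is meant, counted from the reactant-side minimum.

So how high is it? The computation finds a barrier of 4.3 kcal/mol. The barrier comes from a single initial conformer.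

Where does the step finish? The computed answer is a reaction energy of -31.7 kcal/mol from start to end of the path. The potential mimics ωB97M-V in def2-TZVPD.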